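`[H]/N=[CH:9]\[O:5][CH2:3]O`

Notes to self, two-member series. What stays the same: in both reactants an imine carbon C9 is bonded through O5 to C3, and C3 carries H3. In both, C3-H3 breaks, C9-H3 forms and C9-O5 breaks, while C3-O5 rises to a double bond. The reacting atoms C3, H3, C9 and O5 make a ring of four atoms at the saddle point. One product, `C=N`, is common to both.

What changes: the group on C3. The hydroxy member is `[H]/N=[CH:9]\[O:5][CH2:3]O`, giving `[O:5]=[CH:3]O`; the hydrogen member is `[H]/N=[CH:9]\[O:5][CH3:3]`, giving `[CH2:3]=[O:5]`. The varied group sits directly on a reacting atom, the one that gives up H3 and becomes the carbonyl carbon. Full labelled scheme for the hydroxy case: `[H]/N=[CH:9]\[O:5][CH2:3]O>>O[CH:3]=[O:5].N=[CH2:9]`.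

Questions to keep open. How high is each barrier? What charge does C3 carry at the saddle point? How evenly do the bonds change? Where does each reaction energy come out?

Conventions for energies: unless something else is named, an energy here is an electronic energy at B3LYP-D3/TZVP in the gas phase, and a barrier is counted from the reactant as the data set optimised it on its own. The energies are the RGD1 data set's own, at B3LYP-D3/TZVP; the set assigned each saddle point to its reaction with a trained classifier and reports no path followed from any of them at a DFT level; bond orders and charges are ours, at B3LYP-D3(BJ)/def2-SVP on the data set's geometries.

On the barriers, from the hydrogen member to the hydroxy member the barrier in electronic energy at B3LYP-D3/TZVP in the gas phase (above the reactant as the data set optimised it on its own) goes down by 15.0 kcal/mol, from 84.4 kcal/mol to 69.4 kcal/mol.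

Now the two saddle points, with this in mind: bond orders are Wiberg bond orders in the IAO basis and charges are IAO charges, at B3LYP-D3(BJ)/def2-SVP on the data set's geometries. The group stands on C3. The bond to ask about next is C3-H3, set against C9-O5: at the transition state of the hydrogen member, C9-O5 is further along than C3-H3. Then C9-O5 against C9-H3 in each member: at the transition state of the hydrogen member, C9-H3 is less advanced than C9-O5, and at the transition state of the hydroxy member, C9-O5 is further along than C9-H3. For position, the transition state is central in both members.

Evenness of the bond changes: the synchronicity at the transition state of the hydroxy member, 0.89, is larger than that at the transition state of the hydrogen member, 0.82. Charge on the substituted carbon: the charge on C3 at the transition state of the hydroxy member, 0.31 e, is more positive than that at the transition state of the hydrogen member, 0.00 e. For the remaining quantities, the two members are about the same in the mean share of their change in bond order that the three forming and breaking bonds have made, the charge on H3, the charge on O5 and the charge on C9, all at the transition state.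

Finally the product side: the reaction energy in electronic energy at B3LYP-D3/TZVP in the gas phase (between the molecules of the two sides, each as the data set optimised it on its own) for the hydroxy member, 5.7 kcal/mol, is lower than that for the hydrogen member, 23.7 kcal/mol.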